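The forecaster could see the structures, the bonds that change, the level and the medium; it could see no number of the calculation. The reaction as drawn is `CCC(=O)[C:9]#[N+:6][S-:8].CC(C)(C)[C:3]#[CH:1]>>CCC(=O)[c:9]1[n:6][s:8][cH:1][c:3]1C(C)(C)C`. The step drawn here, read from left to right, is a 1,3-dipolar cycloaddition of a nitrile sulfide to an alkyne. Partner A is `CCC(=O)[C:9]#[N+:6][S-:8]`, which bears N6, S8 and C9, and partner B is `[CH:1]#[C:3]C(C)(C)C`, which bears C1 and C3. In partner A a propanoyl group stands on C9, the carbon triply bonded to N6, and N6 carries S8 at the end of the chain. In partner B a tert-butyl group stands on C3, and C1 is the terminal carbon with its hydrogen. Two new bonds form, C9-C3 and S8-C1. The product is a five-membered ring with the propanoyl and tert-butyl groups on neighbouring carbons.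

The forecaster reasoned that the propanoyl group would draw electron density out of the carbon-nitrogen-sulfur unit and make C9 the more electrophilic end. It reasoned that the tert-butyl group would leave C1 as the more electron-rich and more exposed alkyne carbon. The forecaster judged that electronic matching would favour C9 with C1 and that the drawn pairing with C3 would be partly mismatched. The drawn pairing would also set the tert-butyl group beside the propanoyl group in the forming ring, and the forecaster judged that this compression would cost energy. The forecaster assumed that bringing two molecules together would add a further cost in free energy. The forecaster concluded that the barrier would be raised by these costs. For the geometry, the forecaster reasoned that the larger sulfur atom would give a longer and softer bond, so S8-C1 should stand longer than C9-C3 at the transition state. The forecaster pictured both new bonds as still stretched against their final values. It reasoned that the ring would be recognisable at the transition state and that the stabilisation of the product would be starting to be felt. The forecaster concluded that the transition state would be central.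

The structures come first. In the calculation, the path has a single stage. The saddle point places C9-C3 at 2.44 Å at the transition state. The forecast of 2.30 Å for C9-C3 was 0.14 Å too short, which counts as a hit. At the sulfur end, the saddle point has S8-C1 at 2.66 Å. The forecast of 2.55 Å for S8-C1 was 0.11 Å too short, which counts as a hit. The finished ring has C9-C3 at 1.46 Å at the product end of the path and S8-C1 at 1.72 Å.

Bond orders take up the look of the saddle point. Bond orders are Wiberg bond orders in the IAO basis and charges are IAO charges, at B3LYP-D3(BJ)/def2-SVP. The two new bonds show a C9-C3 bond order of 0.23 at the transition state and an S8-C1 bond order of 0.24. The two bonds drawn triple in the partners stand at a C9-N6 bond order of 2.09 and a C3-C1 bond order of 2.61. In terms of progress, C9-C3 has covered 19% of the way to its product bond order, and S8-C1 has covered 20% of the way to its product bond order. S8-C1 and C9-C3 are about equally far along at the transition state. On average the two forming bonds stand at 19% of their change in bond order at the transition state. On where the saddle point lies along the path, the blind forecast that the transition state would be central does not hold: this is an early transition state.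

The energies come next. What follows is free energy (harmonic, 1 atm) at ωB97M-V/def2-TZVP on geometries from B3LYP-D3(BJ)/def2-SVP in the gas phase wherever nothing else is named, with each barrier counted from the separated molecules. Between the orbitals of the two partners, the gap from the HOMO of partner A to the LUMO of partner B at B3LYP-D3(BJ)/def2-SVP, 7.9 eV, is larger than the gap from the HOMO of partner B to the LUMO of partner A at B3LYP-D3(BJ)/def2-SVP, 4.6 eV. The electronic energy of the saddle point divides into the cost of distorting each partner and the interaction between them: the 14.7 kcal/mol of electronic energy to distort partner A, the 11.3 kcal/mol of electronic energy to distort partner B and the electronic interaction energy of -17.5 kcal/mol between them add up to the barrier of 8.5 kcal/mol in electronic energy above the separated molecules at B3LYP-D3(BJ)/def2-SVP in the gas phase. The electronic distortion energy of partner A at B3LYP-D3(BJ)/def2-SVP in the gas phase, 14.7 kcal/mol, is larger than that of partner B, 11.3 kcal/mol. Going from the gas phase to the SMD (solvation model based on density) continuum model of toluene at B3LYP-D3(BJ)/def2-SVP, in electronic energy, raises the barrier, counted from the separated molecules, by 2.6 kcal/mol. Going from the gas phase to the SMD (solvation model based on density) continuum model of acetonitrile at B3LYP-D3(BJ)/def2-SVP, in electronic energy, raises the barrier, counted from the separated molecules, by 3.7 kcal/mol. Across the whole step the calculation has a reaction energy in free energy (harmonic, 1 atm) between the separate, relaxed molecules of the two sides at ωB97M-V/def2-TZVP//B3LYP-D3(BJ)/def2-SVP in the gas phase that comes to -69.9 kcal/mol. For the height of the climb itself, keeping the structures of the saddle point and of the minima on both sides as B3LYP-D3(BJ)/def2-SVP gave them, the barrier in free energy (harmonic, 1 atm) above the separated molecules in the gas phase is 21.7 kcal/mol at B3LYP-D3(BJ)/def2-SVP, 20.9 kcal/mol at B3LYP-D3(BJ)/6-31G(d), 27.6 kcal/mol at M06-2X/6-311+G(d,p), 28.9 kcal/mol at ωB97X-D/def2-TZVP and 26.9 kcal/mol at ωB97M-V/def2-TZVP. The blind forecast of 24.5 kcal/mol for the barrier in free energy (harmonic, 1 atm) above the separated molecules at ωB97M-V/def2-TZVP//B3LYP-D3(BJ)/def2-SVP in the gas phase was 2.4 kcal/mol too low.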